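`Cl[C:1]1=[CH:6]C[CH:3]=[CH:4]1.COC(=O)[C:5](OC(C)=O)=[CH2:2]`

The bonds at stake are C6-C5 and C3-C2, and both form in `Cl[C:1]1=[CH:6]C[CH:3]=[CH:4]1.COC(=O)[C:5](OC(C)=O)=[CH2:2]>>COC(=O)[C@:5]1(OC(C)=O)[C@@H:6]2C[C@@H:3]([CH:4]=[C:1]2Cl)[CH2:2]1`. C6 and C3 are the ring carbons at the two ends of the diene unit; C5 and C2 are the carbons of the alkene, C2 is its methylene end, and C5 bears both the ester group and the acetoxy group. C6-C1, C4-C3 and C5-C2 each drop to a single bond, and C1-C4 rises to a double bond. The new ring of the product holds six carbons, C1, C4, C3, C2, C5 and C6, and the methylene carbon of the starting ring stays as a bridge between C3 and C6. As drawn, from left to right, this step is a Diels-Alder reaction. The saddle point treated here is the exo one, with the reacting atoms in a ring of six atoms.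

How high is the barrier of this step? Which number answers that, once the kind of energy, the level of theory and the medium are allowed to differ? A convention comes first: unless the sentence names something else, read every energy as electronic energy at ωB97M-V/def2-TZVP on geometries from B3LYP-D3(BJ)/def2-SVP in the gas phase and every barrier as measured from the separated molecules. For this saddle point the calculation gives a barrier of 16.4 kcal/mol in electronic energy above the separated molecules at ωB97M-V/def2-TZVP//B3LYP-D3(BJ)/def2-SVP in the gas phase.

Zero-point energy is the vibrational energy that every molecule retains in its lowest vibrational state. With that term included, the same saddle point has a barrier of 18.1 kcal/mol in electronic energy with zero-point energy above the separated molecules at ωB97M-V/def2-TZVP//B3LYP-D3(BJ)/def2-SVP in the gas phase. Enthalpy comes next, with a barrier of 17.5 kcal/mol in enthalpy above the separated molecules at ωB97M-V/def2-TZVP//B3LYP-D3(BJ)/def2-SVP in the gas phase. Free energy enters next as a barrier of 31.7 kcal/mol in free energy (harmonic, 1 atm) above the separated molecules at ωB97M-V/def2-TZVP//B3LYP-D3(BJ)/def2-SVP in the gas phase. With the low modes after Grimme, the figure is a barrier of 32.4 kcal/mol in free energy (low modes after Grimme, 1 atm) above the separated molecules at ωB97M-V/def2-TZVP//B3LYP-D3(BJ)/def2-SVP in the gas phase. The standard state is the last term: the harmonic treatment gives a barrier of 29.8 kcal/mol in free energy (harmonic, 1 M) above the separated molecules at ωB97M-V/def2-TZVP//B3LYP-D3(BJ)/def2-SVP in the gas phase, and the low modes after Grimme give a barrier of 30.5 kcal/mol in free energy (low modes after Grimme, 1 M) above the separated molecules at ωB97M-V/def2-TZVP//B3LYP-D3(BJ)/def2-SVP in the gas phase.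

Other levels can be placed on the same geometries, and with the saddle point and the minima on both sides kept as optimised at B3LYP-D3(BJ)/def2-SVP, the barrier in electronic energy above the separated molecules in the gas phase comes to 7.4 kcal/mol at B3LYP-D3(BJ)/def2-SVP, 19.8 kcal/mol at B3LYP/6-31G(d), 13.7 kcal/mol at B3LYP-D3(BJ)/def2-TZVP, 13.6 kcal/mol at M06-2X/6-311+G(d,p) and 16.4 kcal/mol at ωB97M-V/def2-TZVP. Each of these levels also has its shift, and with B3LYP-D3(BJ)/def2-SVP as the reference, B3LYP/6-31G(d)//B3LYP-D3(BJ)/def2-SVP gives a barrier, counted from the separated molecules, that is 12.4 kcal/mol higher, in electronic energy in the gas phase. Next, with B3LYP-D3(BJ)/def2-SVP as the reference, B3LYP-D3(BJ)/def2-TZVP//B3LYP-D3(BJ)/def2-SVP gives a barrier, counted from the separated molecules, that is 6.3 kcal/mol higher, in electronic energy in the gas phase. Then, with B3LYP-D3(BJ)/def2-SVP as the reference, M06-2X/6-311+G(d,p)//B3LYP-D3(BJ)/def2-SVP gives a barrier, counted from the separated molecules, that is 6.2 kcal/mol higher, in electronic energy in the gas phase.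

The medium comes last, with two continuum models for each of two solvents. At B3LYP-D3(BJ)/def2-SVP, in electronic energy, a conductor-like polarizable continuum model of acetonitrile in place of the gas phase raises the barrier, counted from the separated molecules, by 1.8 kcal/mol. At B3LYP-D3(BJ)/def2-SVP, in electronic energy, the SMD (solvation model based on density) continuum model of acetonitrile in place of the gas phase raises the barrier, counted from the separated molecules, by 2.5 kcal/mol. Turning to the second solvent, at B3LYP-D3(BJ)/def2-SVP, in electronic energy, a conductor-like polarizable continuum model of toluene in place of the gas phase moves the barrier, counted from the separated molecules, by 0.9 kcal/mol: the two values count as about the same. At B3LYP-D3(BJ)/def2-SVP, in electronic energy, the SMD (solvation model based on density) continuum model of toluene in place of the gas phase raises the barrier, counted from the separated molecules, by 2.1 kcal/mol.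

The step shows a reaction energy of -15.5 kcal/mol in electronic energy between the minima at the two ends of the path at B3LYP-D3(BJ)/def2-SVP in the gas phase. It also shows a reaction energy of -20.1 kcal/mol in electronic energy between the minima at the two ends of the path at ωB97M-V/def2-TZVP//B3LYP-D3(BJ)/def2-SVP in the gas phase.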